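Which bonds change in `C[C@@:2]1(c2ccc(Cl)cc2)[CH:1]=[CH:3][CH2:5][S:4]1(=O)=O>>C/[C:2](c1ccc(Cl)cc1)=[CH:1]\[CH:3]=[CH2:5].O=[S:4]=O`, and how high is the barrier of this step?

C2 carries a methyl group, a para-chlorophenyl group, the sulfur S4 and the alkene carbon C1, and it is the one stereocentre of the reactant. S4 bears two oxygens by double bonds: it is the sulfur of a sulfone. C5 is a methylene group between S4 and C3. C1 and C3 carry one hydrogen each and share the one carbon-carbon double bond of the reactant. These five atoms make up a five-membered ring, with S4 joined to both C2 and C5.

On the product side the ring is gone. S4 stands alone with its two oxygens as sulfur dioxide, and the four carbons C5, C3, C1 and C2 form an open chain: a diene with a methylene end at C5 and the methyl and para-chlorophenyl groups at C2.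

Going through the two sides atom by atom gives five bond changes. C2-S4 breaks. C5-S4 breaks as well, and the sulfur then has no bond to carbon. C2-C1 rises to a double bond, C3-C5 rises to a double bond, and C1-C3 drops to a single bond. No hydrogen changes place, and the sulfur-oxygen bonds carry over into sulfur dioxide. The two breaking bonds differ as drawn: C2 bears the methyl and para-chlorophenyl groups, while C5 bears two hydrogens. C2 is a stereocentre in the reactant and a doubly bonded carbon in the diene, and across C2-C1 the methyl group stands on the same side as C3.

The reaction as drawn is one step, so the remaining question is the height of its saddle point.

Each number in a solvent rests on single points at the gas-phase geometries, in electronic energy at B3LYP-D3(BJ)/def2-SVP, and is set against the gas phase; the barrier is counted from the minimum at the reactant end of the path; up to 0.5 kcal/mol counts as about the same.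

For this opening of the sulfone ring the calculation gives a barrier of 17.7 kcal/mol in the gas phase.

In the conductor-like model acetonitrile raises the barrier by 1.2 kcal/mol and toluene raises it by 0.7 kcal/mol.

In SMD acetonitrile raises the barrier by 1.1 kcal/mol and toluene raises it by 0.4 kcal/mol: the second counts as about the same as in the gas phase.

For each solvent the two continuum models, the conductor-like one and SMD, give barriers within 0.5 kcal/mol of each other.

Charges are IAO charges.

The labelled atoms are the ring carbons C1, C2, C3 and C5 and the ring sulfur S4; at them C2-S4 and C5-S4 break, C2-C1 and C3-C5 rise to double bonds, and C1-C3 drops to a single bond.

At the transition state the labelled atoms bear 0.60 e less charge, signs aside, than at the reactant end of the path.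

Take 100 steps computed alike whose labelled atoms bear over 0.10 e less charge, signs aside, at the transition state: acetonitrile in the conductor-like model lowers the barrier in 31 of them, leaves it about the same in 35 and raises it in 34; this step is among the 34 with the higher barrier; in SMD acetonitrile raises this step's barrier. On the same geometries the more reliable ωB97M-V/def2-TZVP gives this step a gas-phase barrier of 32.3 kcal/mol.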